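The bonds to be made in `O=c1o[cH:8][cH:4][cH:5][cH:1]1.c1coc([CH:3]=[CH2:7])n1>>O=C1O[C@H:8]2[CH:4]=[CH:5][C@@H:1]1[C@H:3](c1ncco1)[CH2:7]2` are C1-C3 and C8-C7, and none is drawn as breaking. The step drawn here, read from left to right, is a Diels-Alder reaction of a 2-pyrone with an alkene. In the ring of `O=c1[cH:1][cH:5][cH:4][cH:8]o1`, C8 is bonded to the ring oxygen and C1 to the carbonyl carbon, and C4 and C5 stand between them in the chain of ring carbons. In `[CH2:7]=[CH:3]c1ncco1`, C3 carries the ring with oxygen and nitrogen, and C7 is the methylene end of the alkene. So C1 is joined to C3, the substituted alkene carbon, and C8 to the methylene end. Both new bonds join a carbon of the ring to a carbon of the alkene. In `O=C1O[C@H:8]2[CH:4]=[CH:5][C@@H:1]1[C@H:3](c1ncco1)[CH2:7]2`, C5-C4 is drawn as a double bond, and C1-C5, C4-C8 and C3-C7 as single bonds. The carbonyl carbon and the ring oxygen stay in the structure as a bridge linking C8 and C1.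

The drawing fixes the connections and leaves the course of the step open. Several matters need the calculation: where the transition state lies, what its height is, and how the two new bonds divide their change along the path.

Energies and bond orders are needed from here on. For the energies, unless something else is named, an energy here is an electronic energy at B3LYP-D3(BJ)/def2-SVP in the gas phase, and a barrier is counted from the complex of the two partners. For the bonds, bond orders are Wiberg bond orders in the IAO basis and charges are IAO charges.

The distances to watch are those between C1 and C3 and between C8 and C7. 1% into the stretch of the path in which the bonds change, the electronic energy at B3LYP-D3(BJ)/def2-SVP in the gas phase stands at 7.4 kcal/mol above the complex of the two partners; C1-C3 is 2.85 Å long (bond order 0.04), C8-C7 is 2.52 Å long (0.08).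

Where does the transition state lie? 39% of the stretch of the path in which the bonds change lies before the transition state. How high is it? The calculation gives a 19.8 kcal/mol barrier in electronic energy above the complex of the two partners at B3LYP-D3(BJ)/def2-SVP in the gas phase, alongside a 23.2 kcal/mol barrier in electronic energy above the complex of the two partners at ωB97M-V/def2-TZVP//B3LYP-D3(BJ)/def2-SVP in the gas phase. Which of the two new bonds has come further there? At the transition state, C1-C3 is less advanced than C8-C7.

Do C1-C3 and C8-C7 change together or one after the other? Along the path C8-C7 changes before C1-C3. At which points of the stretch does each reach the midpoint of its change? C8-C7 reaches half of its change at 38% of the stretch of the path in which the bonds change, and C1-C3 reaches half of its change at 62% of that stretch. The path has a single stage.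

C1 with C3 and C8 with C7 are the pairs to read once more. 99% into the stretch of the path in which the bonds change, the electronic energy at B3LYP-D3(BJ)/def2-SVP in the gas phase stands at 8.9 kcal/mol below the complex of the two partners; C1-C3 is 1.75 Å long (bond order 0.84), C8-C7 is 1.55 Å long (0.97). At 99% of that stretch the path is not yet at its end: the energy there lies 7.8 kcal/mol above the minimum at the product end of the path. The step comes out at a -16.7 kcal/mol reaction energy in electronic energy between the minima at the two ends of the path at B3LYP-D3(BJ)/def2-SVP in the gas phase. On the same geometries the more reliable ωB97M-V/def2-TZVP gives this step a reaction energy of -24.1 kcal/mol.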